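`COC(OC)[C:8]1=[C:6](C(F)(F)F)[C@@H:2]2CC[C@H:1]1[C:9]2=[O:7]>>COC(OC)[C:8]1=[CH:1]CC[CH:2]=[C:6]1C(F)(F)F.[C-:9]#[O+:7]`

`CCC[C:8]1=[C:6](C(F)(F)F)[C@H:2]2CC[C@@H:1]1[C:9]2=[O:7]>>CCC[C:8]1=[CH:1]CC[CH:2]=[C:6]1C(F)(F)F.[C-:9]#[O+:7]`

Each of the two reactions drawn here, read from left to right, is a cheletropic loss of carbon monoxide from a cyclic ketone to a diene.

The dimethoxymethyl member and the propyl member share one skeleton, a bridged bicyclic ketone. Its bridgehead carbons, C1 and C2, are joined by three bridges: the carbonyl carbon C9, which bears O7; two methylene groups; and the alkene carbons C8 and C6, with C8 bonded to C1 and C6 bonded to C2. A trifluoromethyl group stands on C6 in both. The same two bonds break in both reactions, C2-C9 and C1-C9, and no new bond forms between atoms that were apart. C9 and O7 end as carbon monoxide, one of the two products of each reaction. In the remaining ring, C2-C6 rises to a double bond, C8-C1 rises to a double bond, and C6-C8 drops to a single bond; outside it, C9-O7 rises to a triple bond. The one group that is changed stands on C8: in the dimethoxymethyl member it is a carbon bearing one hydrogen and two methoxy groups, and in the propyl member it is a straight propyl chain. C8 is the end of neither breaking bond; it stands next to C1, which loses its bond to C9. The other product of each member is a cyclohexadiene that carries the trifluoromethyl group and the varied group on neighbouring ring carbons.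

Every barrier below is computed at B3LYP-D3(BJ)/def2-SVP in the gas phase; the zero of both barriers is the reactant at its lowest located minimum; which barrier is the lower is said only for gaps over 1.0 kcal/mol; each structure is optimised at B3LYP-D3(BJ)/def2-SVP, and the harmonic frequencies are computed on it at the same level; 298.15 K and 1 atm, ideal gas, are the conditions of the free energies. In electronic energy the barrier is 34.5 kcal/mol for the dimethoxymethyl member and 35.7 kcal/mol for the propyl member: the two lie 1.2 kcal/mol apart, and the dimethoxymethyl member has the lower barrier. The barriers in free energy are 32.6 kcal/mol for the dimethoxymethyl member and 32.9 kcal/mol for the propyl member; the gap, 0.3 kcal/mol, is too close to call. The dimethoxymethyl member's barrier moves by -1.9 kcal/mol from electronic energy to free energy, the propyl member's by -2.8 kcal/mol; taken as the propyl member's barrier less the dimethoxymethyl member's, the gap is +1.2 kcal/mol in electronic energy and +0.3 kcal/mol in free energy, a move of 0.9 kcal/mol. Over 320 counted pairs, made of 264 reactions of this class, a gap moves by 0.3 kcal/mol in the median where a barrier moves by 3.0 kcal/mol (sizes alone), and by 0.8 kcal/mol or less in eight pairs of ten; among the 131 pairs with a called gap in electronic energy the order is the same in free energy for 111, the other way round for none and too close to call for 20; this pair is one of those counted. Where a further pair of the class comes in, the gap in free energy is usually found within 0.8 kcal/mol of the gap in electronic energy; a barrier by itself moves by 3.0 kcal/mol in the median, at least twice as far as a gap (0.3 kcal/mol); the 0.8 kcal/mol comes from the spread of the gaps' moves and says nothing of the error of the harmonic treatment. This pair's gap moves by 0.9 kcal/mol, beyond the allowance of 0.8 kcal/mol; the order of the two is called in electronic energy and too close to call in free energy.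

How often such an estimate holds was counted on some computed cases of the class; for further cases it may hold less often.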